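What sits on the reacting atoms before anything moves? The step as drawn is `C/[CH:2]=[CH:8]\[CH2:3][O:5]/[CH:4]=[CH:7]/c1cccc(F)c1>>C[C@H:2]([CH:8]=[CH2:3])[C@@H:7](c1cccc(F)c1)[CH:4]=[O:5]`. C2 carries a methyl group and is doubly bonded to C8. C3 is a methylene joined to C8 and to O5. O5 is joined to C4, which is doubly bonded to C7, and C7 carries a phenyl ring with a fluorine on it. C7-C2 forms and O5-C3 breaks. C4-O5 rises to a double bond, C3-C8 rises to a double bond, C7-C4 drops to a single bond and C8-C2 drops to a single bond. As drawn, from left to right, this step is a Claisen-type [3,3]-sigmatropic rearrangement of an allyl vinyl or allyl aryl ether, sulfide or amine. At the saddle point the six reacting atoms form a chair.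

What could be foretold from these structures alone? The forecaster reasoned that the new bond at C7 would disturb the conjugation of the aryl ring and cost energy. It reasoned that the aryl ring should partly offset this cost by helping partial radical or charge character at C7. The forecaster concluded that the barrier should lie a little above that of an unsubstituted allyl vinyl ether. The forecaster argued that gaining a carbon-oxygen double bond at the expense of a carbon-carbon double bond should release energy. It expected the lost aryl conjugation and the terminal alkene to give some of that back.

What must be fixed before a barrier means anything? The level is ωB97M-V/def2-TZVP//B3LYP-D3(BJ)/def2-SVP in the gas phase, the energies are given in electronic energy and a barrier is counted from the reactant at its lowest located minimum, unless something else is named. On that footing, the calculation gives a barrier that comes to 31.2 kcal/mol in electronic energy above the reactant at its lowest located minimum at ωB97M-V/def2-TZVP//B3LYP-D3(BJ)/def2-SVP in the gas phase. On the height of this climb, the blind forecast of 27.0 kcal/mol for the barrier in electronic energy above the reactant at its lowest located minimum at ωB97M-V/def2-TZVP//B3LYP-D3(BJ)/def2-SVP in the gas phase turned out 4.2 kcal/mol too low.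

Is a bare electronic energy the right quantity to quote? With the zero-point term included, the saddle point stands at a barrier that comes to 29.7 kcal/mol in electronic energy with zero-point energy above the reactant at its lowest located minimum at ωB97M-V/def2-TZVP//B3LYP-D3(BJ)/def2-SVP in the gas phase. The enthalpy counterpart is a barrier that comes to 29.2 kcal/mol in enthalpy above the reactant at its lowest located minimum at ωB97M-V/def2-TZVP//B3LYP-D3(BJ)/def2-SVP in the gas phase. What, then, is the free energy of activation? It is the height of the saddle point once heat and thermal motion are counted in, the quantity that enters a rate. The step has a barrier that comes to 32.1 kcal/mol in free energy (harmonic, 1 atm) above the reactant at its lowest located minimum at ωB97M-V/def2-TZVP//B3LYP-D3(BJ)/def2-SVP in the gas phase. Does the standard state matter here? The calculation reports a barrier that comes to 32.1 kcal/mol in free energy (harmonic, 1 M) above the reactant at its lowest located minimum at ωB97M-V/def2-TZVP//B3LYP-D3(BJ)/def2-SVP in the gas phase. And how are the low modes handled? Grimme's treatment yields a barrier that comes to 31.0 kcal/mol in free energy (low modes after Grimme, 1 atm) above the reactant at its lowest located minimum at ωB97M-V/def2-TZVP//B3LYP-D3(BJ)/def2-SVP in the gas phase, and its partner in the other standard state yields a barrier that comes to 31.0 kcal/mol in free energy (low modes after Grimme, 1 M) above the reactant at its lowest located minimum at ωB97M-V/def2-TZVP//B3LYP-D3(BJ)/def2-SVP in the gas phase.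

What happens when the method is exchanged and the structures stay fixed? Level after level on the same structures (the saddle point and the minima on both sides, from B3LYP-D3(BJ)/def2-SVP), the barrier in electronic energy above the reactant at its lowest located minimum in the gas phase reads 25.0 kcal/mol at B3LYP-D3(BJ)/def2-SVP, 29.6 kcal/mol at B3LYP/6-31G(d), 23.6 kcal/mol at B3LYP-D3(BJ)/def2-TZVP, 31.3 kcal/mol at ωB97X-D/def2-TZVP and 31.2 kcal/mol at ωB97M-V/def2-TZVP. Each departure from the level of the geometries can be checked on its own. With B3LYP-D3(BJ)/def2-SVP as the reference, B3LYP/6-31G(d)//B3LYP-D3(BJ)/def2-SVP gives a barrier, counted from the reactant at its lowest located minimum, that is 4.6 kcal/mol higher, in electronic energy in the gas phase. A second comparison shows that, with B3LYP-D3(BJ)/def2-SVP as the reference, B3LYP-D3(BJ)/def2-TZVP//B3LYP-D3(BJ)/def2-SVP gives a barrier, counted from the reactant at its lowest located minimum, that is 1.4 kcal/mol lower, in electronic energy in the gas phase. A third remains, and with B3LYP-D3(BJ)/def2-SVP as the reference, ωB97X-D/def2-TZVP//B3LYP-D3(BJ)/def2-SVP gives a barrier, counted from the reactant at its lowest located minimum, that is 6.3 kcal/mol higher, in electronic energy in the gas phase.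

Where does the step lead? The path ends with a -12.3 kcal/mol reaction energy in electronic energy between the minima at the two ends of the path at ωB97M-V/def2-TZVP//B3LYP-D3(BJ)/def2-SVP in the gas phase. The path also shows a -8.9 kcal/mol reaction energy in electronic energy between the minima at the two ends of the path at B3LYP-D3(BJ)/def2-SVP in the gas phase. The two species have a -14.6 kcal/mol reaction energy in electronic energy between the reactant and the product, each at its lowest located minimum at ωB97M-V/def2-TZVP//B3LYP-D3(BJ)/def2-SVP in the gas phase. The blind forecast of -15.0 kcal/mol for the reaction energy in electronic energy between the reactant and the product, each at its lowest located minimum at ωB97M-V/def2-TZVP//B3LYP-D3(BJ)/def2-SVP in the gas phase turned out 0.4 kcal/mol too low, which counts as a hit.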